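Trace the step `CC(=O)/[CH:9]=[S+:5]/[O-:8].C[C:4]#[C:3]Br>>CC(=O)[C@H:9]1[S:5][O:8][C:3](Br)=[C:4]1C` from its reactant end to its product end: how high is its barrier, and where on the path does its transition state lie?

In `CC(=O)/[CH:9]=[S+:5]/[O-:8]`, C9 carries one hydrogen and a carbonyl group that ends in a methyl group, and C9 is drawn double-bonded to S5. S5 holds the formal plus charge and is joined to O8, which holds the formal minus charge. C9 and O8 are thus the two ends of a chain of three atoms with S5 in the middle. In `C[C:4]#[C:3]Br`, C4 carries a methyl group and C3 carries bromine, and these two carbons are joined by a triple bond. Each alkyne carbon has one substituent.

The step drawn here, read from left to right, is a 1,3-dipolar cycloaddition of a sulfine (a thiocarbonyl oxide) to an alkyne. This sulfine has two forms, and this step starts from the one with the larger group on carbon across from the oxygen; its barrier and reaction energy count from that form alone.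

The drawn product is `CC(=O)[C@H:9]1[S:5][O:8][C:3](Br)=[C:4]1C`. Two bonds form, C9-C4 and O8-C3, so the methyl-bearing carbon ends up on C9 and the bromine-bearing carbon ends up on O8. The ring as drawn has five atoms: C9, S5, O8, C3 and C4. In that ring, C9-S5 drops to a single bond and C4-C3 stands as a double bond. The carbonyl group on C9 is drawn alike on both sides.

The level is B3LYP-D3(BJ)/def2-SVP in the gas phase, the energies are given in electronic energy and a barrier is counted from the complex of the two partners, unless something else is named. The bond orders are of Wiberg's kind, in the IAO basis and the charges are IAO charges.

C9-C4 and O8-C3 are the two distances to watch: once 3% of the stretch of the path in which the bonds change lies behind, the electronic energy at B3LYP-D3(BJ)/def2-SVP in the gas phase has come to 13.4 kcal/mol above the complex of the two partners; C9-C4 measures 2.66 Å (bond order 0.06), O8-C3 measures 2.52 Å (0.06).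

Where does the transition state lie? The transition state lies at 37% of the stretch of the path in which the bonds change.

How high is that saddle point? The calculation finds a 21.5 kcal/mol barrier above the complex of the two partners, in electronic energy at B3LYP-D3(BJ)/def2-SVP in the gas phase. Beside it stands a 29.6 kcal/mol barrier above the complex of the two partners, in electronic energy at ωB97M-V/def2-TZVP//B3LYP-D3(BJ)/def2-SVP in the gas phase.

Is this transition state early or late? At the transition state the two forming bonds stand, on average, at 29% of their change in bond order; under 40% counts as early and over 60% as late, so it is early; the per cent of the stretch measures something else, the place on the way.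

The path has a single stage. At the transition state the reacting atoms form a ring of five atoms, and the shape is s-trans: the carbonyl group on C9 has its oxygen on the side of its bond to C9 away from the double bond C9-S5.

Now C9-C4 and O8-C3 once more: once 76% of the stretch of the path in which the bonds change lies behind, the electronic energy at B3LYP-D3(BJ)/def2-SVP in the gas phase has come to 7.7 kcal/mol below the complex of the two partners; C9-C4 measures 1.87 Å (bond order 0.79), O8-C3 measures 1.67 Å (0.82).

At 76% of that stretch the path is not yet at its end: the energy there lies 49.8 kcal/mol above the minimum at the product end of the path. The step has a reaction energy that comes to -57.5 kcal/mol between the minima at the two ends of the path, in electronic energy at B3LYP-D3(BJ)/def2-SVP in the gas phase. Oxidised sulfur needs a larger basis than def2-SVP. On the same geometries the more reliable ωB97M-V/def2-TZVP gives this step a reaction energy of -50.0 kcal/mol.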